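I start with what is drawn: `C[Si](C)(C)C[C:8](=[CH2:2])[CH2:3][N:5]=[N+:6]=[N-:9]>>C[Si](C)(C)C[C:8]([CH2:2][N:9]=[N+:6]=[N-:5])=[CH2:3]`. C8 is the inner alkene carbon. It carries a methylene group, and that methylene carries the trimethylsilyl group. C2 is a bare methylene end, double-bonded to C8. C3 is a methylene next to C8, and it holds the azide through N5. N9 is the terminal nitrogen at the other end of that azide. The silicon arm stays on C8 on both sides of the arrow. Now I commit to the bond changes. N9-C2 forms. N5-C3 breaks. C3-C8 rises to a double bond. C8-C2 drops to a single bond.

The step drawn here, read from left to right, is a [3,3]-sigmatropic shift of an allylic azide (Winstein rearrangement). The molecules on the two sides of this step are the same, though atoms have changed places: the step is degenerate.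

Now my questions. How high is the saddle point? From which point do I count it? What happens to the number when I keep the structures and change the level? What happens when I change the surroundings? Where does the step end?

I need a convention before I need a number, so I fix it here: energies are given in electronic energy at ωB97M-V/def2-TZVP//B3LYP-D3(BJ)/def2-SVP in the gas phase and a barrier is counted from the reactant at its lowest located minimum, unless something else is named. On that footing the calculation gives a barrier of 27.7 kcal/mol above the reactant at its lowest located minimum, in electronic energy at ωB97M-V/def2-TZVP//B3LYP-D3(BJ)/def2-SVP in the gas phase.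

Next, the starting point. The path has a minimum of its own at its reactant end. I take that as a second zero. From there the climb comes out as a barrier of 27.7 kcal/mol above the minimum at the reactant end of the path, in electronic energy at ωB97M-V/def2-TZVP//B3LYP-D3(BJ)/def2-SVP in the gas phase.

Now I hold the structures still and vary the level. One set of structures, the saddle point and the minima on both sides as optimised at B3LYP-D3(BJ)/def2-SVP, gives a barrier in electronic energy above the reactant at its lowest located minimum in the gas phase of 24.8 kcal/mol at B3LYP-D3(BJ)/def2-SVP, 23.5 kcal/mol at B3LYP/6-31G(d), 28.1 kcal/mol at M06-2X/6-311+G(d,p), 27.6 kcal/mol at PBE0-D3(BJ)/def2-SVP and 27.7 kcal/mol at ωB97M-V/def2-TZVP. I take the shifts one at a time, each against the level of the geometry. Going from B3LYP-D3(BJ)/def2-SVP to B3LYP/6-31G(d)//B3LYP-D3(BJ)/def2-SVP, in electronic energy in the gas phase, lowers the barrier, counted from the reactant at its lowest located minimum, by 1.3 kcal/mol. Next, going from B3LYP-D3(BJ)/def2-SVP to M06-2X/6-311+G(d,p)//B3LYP-D3(BJ)/def2-SVP, in electronic energy in the gas phase, raises the barrier, counted from the reactant at its lowest located minimum, by 3.3 kcal/mol. Then, going from B3LYP-D3(BJ)/def2-SVP to PBE0-D3(BJ)/def2-SVP//B3LYP-D3(BJ)/def2-SVP, in electronic energy in the gas phase, raises the barrier, counted from the reactant at its lowest located minimum, by 2.8 kcal/mol.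

Last I swap the surroundings, in four continuum settings. At B3LYP-D3(BJ)/def2-SVP, in electronic energy, a conductor-like polarizable continuum model of acetonitrile in place of the gas phase lowers the barrier, counted from the reactant at its lowest located minimum, by 1.6 kcal/mol. Next, at B3LYP-D3(BJ)/def2-SVP, in electronic energy, the SMD (solvation model based on density) continuum model of acetonitrile in place of the gas phase lowers the barrier, counted from the reactant at its lowest located minimum, by 2.0 kcal/mol. Then, at B3LYP-D3(BJ)/def2-SVP, in electronic energy, a conductor-like polarizable continuum model of toluene in place of the gas phase moves the barrier, counted from the reactant at its lowest located minimum, by 0.8 kcal/mol: the two values count as about the same. The fourth setting remains: at B3LYP-D3(BJ)/def2-SVP, in electronic energy, the SMD (solvation model based on density) continuum model of toluene in place of the gas phase lowers the barrier, counted from the reactant at its lowest located minimum, by 1.1 kcal/mol.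

That leaves the end of the step. The path closes with a reaction energy of 0.0 kcal/mol between the minima at the two ends of the path, in electronic energy at ωB97M-V/def2-TZVP//B3LYP-D3(BJ)/def2-SVP in the gas phase. The calculation also has a reaction energy of 0.0 kcal/mol between the minima at the two ends of the path, in electronic energy at B3LYP-D3(BJ)/def2-SVP in the gas phase.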